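`O=c1o[c:5](-c2ccccc2)[cH:9][cH:4][cH:3]1.CS[C:8]#[CH:6]>>CS[C:8]1=[CH:6][C@@:5]2(c3ccccc3)OC(=O)[C@@H:3]1[CH:4]=[CH:9]2`

`O=c1o[c:5](-c2ccccc2)[cH:9][cH:4][cH:3]1.OC[C:8]#[CH:6]>>O=C1O[C@@:5]2(c3ccccc3)[CH:9]=[CH:4][C@@H:3]1[C:8](CO)=[CH:6]2`

The pair shown is made of two reactions of a single class: from left to right as drawn, a Diels-Alder reaction of a 2-pyrone with an alkyne each time.

Same in the methylthio member and the hydroxymethyl member: the left-hand side holds one pyrone, with a phenyl group on C5, and one alkyne, with C8 triple-bonded to C6 and a hydrogen on C6. The right-hand side holds a single bridged molecule. Its six-membered carbon ring runs C3, C4, C9, C5, C6, C8, and the ring oxygen and the carbonyl carbon of the old pyrone span C5 and C3 as a bridge. New on the right-hand side: C3-C8 and C5-C6, the two bonds that join the partners. No bond breaks as drawn. Three pyrone ring bonds change: C3-C4 drops to a single bond, C9-C5 drops to a single bond, and C4-C9 rises to a double bond. C8-C6 is a triple bond on the left-hand side and a double bond on the right-hand side.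

Now the one change. The methylthio member has a sulfur on C8, and that sulfur bears a methyl group; the hydroxymethyl member has a methylene carbon on C8, and that carbon bears a hydroxyl group. On both sides of each reaction the group sits directly on C8, an atom whose bonds change. On the right-hand side C8 is also bonded to C3 and C6, so the group stands next to those two atoms, with C8 between.

Which member has the lower, that is the more negative, reaction energy is said only for differences above 1.0 kcal/mol; one definition serves both members: right-hand side less left-hand side, taken between the separate, relaxed molecules of the two sides; structures are not part of the comparison: reactants and products are the gas-phase ones in both media; the level B3LYP-D3(BJ)/def2-SVP and electronic energy are common to the four reaction energies.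

In the gas phase the methylthio member shows a reaction energy of -32.8 kcal/mol, the hydroxymethyl member one of -34.3 kcal/mol, so that the hydroxymethyl member lies 1.5 kcal/mol lower.

In a conductor-like polarizable continuum model of toluene the reaction energy of the methylthio member is -31.6 kcal/mol and that of the hydroxymethyl member -33.1 kcal/mol; the difference comes to 1.5 kcal/mol, and the lower value belongs to the hydroxymethyl member.

The difference, the hydroxymethyl member's reaction energy less the methylthio member's, is what a formal exchange would cost or give: the hydroxymethyl member's reaction forwards together with the methylthio member's backwards.

The methylthio member's reaction energy shifts by +1.2 kcal/mol between the gas phase and the conductor-like model of toluene; the hydroxymethyl member's shifts by +1.2 kcal/mol; the difference is -1.5 kcal/mol both times: unchanged to the tenth.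

From 315 reactions of this class 533 pairs were formed and counted: one reaction energy shifts by 1.1 kcal/mol and a pair's difference by 0.3 kcal/mol (median sizes); in eight pairs out of ten the difference changes by 0.5 kcal/mol at most; of 414 pairs with a lower member in the gas phase, that member is still the lower in the conductor-like model of toluene in 395, the other one in none, and the call is too close in 19; that count includes this pair.

If a further pair from the class is to be judged, the difference in the conductor-like model of toluene can be put equal to the one in the gas phase, a rule that is off by 0.5 kcal/mol or less eight times out of ten; in 395 of the 414 ranked pairs the lower member stays the same; single reaction energies are shifted at least twice as much, 1.1 kcal/mol against 0.3 kcal/mol in the median; agreement between the two settings is counted; the accuracy of the continuum model is a separate matter.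

In this pair the difference is the same to the tenth at both settings, within the rule's 0.5 kcal/mol; in the gas phase as in the conductor-like model of toluene, the lower reaction energy belongs to the hydroxymethyl member.

How often such an estimate holds was counted on some computed cases of the class; for further cases it may hold less often.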